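How high is the barrier of this step, and what number does each level of theory give for it?

Let us start from the drawing: `CN(C)[C@@H]1[C@@H](C=O)[C@@H:1]2[N:6]=[N:3][C@H:7]1[CH:5]=[N:2]2>>CN(C)[C@@H]1[C@@H](C=O)[CH:1]=[N:2][CH:5]=[CH:7]1.[N:3]#[N:6]`. On the left stands a bridged bicycle with C1 and C7 as its bridgeheads, each carrying one hydrogen. Three bridges join them. One is the pair N3 and N6, linked by a double bond. Another is the pair C5 and N2, also linked by a double bond, with C5 attached to C7 and N2 attached to C1. The third bridge is made of two saturated carbons. The one attached to C1 bears the aldehyde group, and the one attached to C7 bears the dimethylamino group. Neither group sits on a reacting atom itself; each stands one atom away from a bridgehead.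

Two bonds must break, C7-N3 and N6-C1. N3-N6 leaves as the triple bond of the dinitrogen molecule. In the six-membered ring that stays behind, C7-C5 rises to a double bond, C1-N2 rises to a double bond, and N2-C5 drops to a single bond. As drawn, from left to right, this step is a retro-Diels-Alder loss of dinitrogen from the bridged adduct of an azine and an alkene or allene.

The drawing leaves the energies open. How high does the saddle point stand above the reactant? What does each level give for this one saddle point? What does the whole step release or cost?

The saddle point and the minima on both sides were optimised at B3LYP-D3(BJ)/def2-SVP in the gas phase. This is the geometry's own level, and each other level below is a single point on those same structures. Unless the sentence names something else, read every energy as electronic energy at B3LYP-D3(BJ)/def2-SVP in the gas phase and every barrier as measured from the reactant at its lowest located minimum.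

The step has to pass a barrier that comes to 9.6 kcal/mol in electronic energy above the reactant at its lowest located minimum at B3LYP-D3(BJ)/def2-SVP in the gas phase. A single point on the same structures yields a barrier that comes to 9.2 kcal/mol in electronic energy above the reactant at its lowest located minimum at B3LYP-D3(BJ)/6-31G(d)//B3LYP-D3(BJ)/def2-SVP in the gas phase. The next single point brings a barrier that comes to 11.7 kcal/mol in electronic energy above the reactant at its lowest located minimum at M06-2X/6-311+G(d,p)//B3LYP-D3(BJ)/def2-SVP in the gas phase. The last one brings a barrier that comes to 11.5 kcal/mol in electronic energy above the reactant at its lowest located minimum at M06-2X/def2-TZVP//B3LYP-D3(BJ)/def2-SVP in the gas phase.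

Now the two ends of the step. The calculation assigns it a -30.0 kcal/mol reaction energy in electronic energy between the separate, relaxed molecules of the two sides at B3LYP-D3(BJ)/def2-SVP in the gas phase. The next single point yields a -28.3 kcal/mol reaction energy in electronic energy between the separate, relaxed molecules of the two sides at B3LYP-D3(BJ)/6-31G(d)//B3LYP-D3(BJ)/def2-SVP in the gas phase. After that comes a -34.0 kcal/mol reaction energy in electronic energy between the separate, relaxed molecules of the two sides at M06-2X/6-311+G(d,p)//B3LYP-D3(BJ)/def2-SVP in the gas phase. The last entry is a -35.6 kcal/mol reaction energy in electronic energy between the separate, relaxed molecules of the two sides at M06-2X/def2-TZVP//B3LYP-D3(BJ)/def2-SVP in the gas phase.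

How far does each barrier stand from the one at the geometry's own level? Take the levels in the same order. In electronic energy in the gas phase, the change from B3LYP-D3(BJ)/def2-SVP to B3LYP-D3(BJ)/6-31G(d)//B3LYP-D3(BJ)/def2-SVP moves the barrier, counted from the reactant at its lowest located minimum, by 0.4 kcal/mol: the two values count as about the same. For the next level, in electronic energy in the gas phase, the change from B3LYP-D3(BJ)/def2-SVP to M06-2X/6-311+G(d,p)//B3LYP-D3(BJ)/def2-SVP raises the barrier, counted from the reactant at its lowest located minimum, by 2.1 kcal/mol. And for the last, in electronic energy in the gas phase, the change from B3LYP-D3(BJ)/def2-SVP to M06-2X/def2-TZVP//B3LYP-D3(BJ)/def2-SVP raises the barrier, counted from the reactant at its lowest located minimum, by 1.9 kcal/mol.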